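A: Begin with what the forecaster could see: the two drawn structures, `[CH2:9]=[CH:5][O:1][C:4](=O)O` and `O=CCC(=O)O`, the list of bonds that change, and the questions asked. Hidden from it was every number of the calculation.

B: And what do the structures themselves say?

A: C4, the carboxyl carbon, is bonded to O1 in the reactant and to C9 in the product. C4-O1 breaks and C4-C9 forms. C5-C9 drops to a single bond, and C5-O1 rises to a double bond. O1, C5, C9 and C4 are the reacting atoms.

B: How did the forecaster get from there to a barrier?

A: The forecaster pictured one coupled motion in which C4 would swing across from O1 to C9. It reasoned that a ring of four reacting atoms should be costly for a migrating carbon of this kind. The forecaster thought that the carbonyl and the hydroxyl group on C4 would help a little, but it reasoned that they would leave the main cost standing. That cost, the forecaster argued, would be the breaking of a strong carbon-oxygen bond while the new carbon-carbon bond was still incomplete.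

B: And the geometry?

A: The forecaster expected a fairly symmetric arrangement and guessed a central transition state. It reasoned that the forming bond should be the longer of the two, since carbon-carbon bonds were thought to be longer than carbon-oxygen bonds.

B: Then to the calculation. Where does C4 sit at the saddle point, starting with the new bond?

A: The optimised structure has a C4-C9 distance of 2.05 Å at the transition state, against a C4-C9 distance of 1.51 Å at the product end of the path. The blind forecast of 2.15 Å for C4-C9 at the transition state was 0.10 Å too long, which counts as a hit.

B: What about the bond being given up?

A: It starts with a C4-O1 distance of 1.34 Å at the reactant end of the path, and the saddle point shows a C4-O1 distance of 1.71 Å at the transition state. On this second distance, the forecast of 1.95 Å for C4-O1 was 0.24 Å too long.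

B: How far have the bonds changed there? State the convention as well.

A: For the convention, charges are IAO charges and bond orders are Wiberg bond orders in the IAO basis, at B3LYP-D3(BJ)/def2-SVP. By that measure, C4-C9 has covered 42% of the way to its product bond order at the transition state, and C4-O1 has covered 49% of the way to its product bond order. In the calculation, on average the two forming and breaking bonds stand at 46% of their change in bond order. As for where the saddle point lies, the blind forecast that the transition state would be central holds: the saddle point is central.

B: Does the path show any subdivision?

A: Along the computed path, the path runs in one stage.

B: Now the height. Which convention applies?

A: Here energies are given in electronic energy at ωB97M-V/def2-TZVP//B3LYP-D3(BJ)/def2-SVP in the gas phase, unless something else is named, and a barrier is counted from the minimum at the reactant end of the path. The climb comes out as a barrier of 53.6 kcal/mol in electronic energy above the minimum at the reactant end of the path at ωB97M-V/def2-TZVP//B3LYP-D3(BJ)/def2-SVP in the gas phase.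

B: And set against that value?

A: The blind forecast of 45.0 kcal/mol for the barrier in electronic energy above the minimum at the reactant end of the path at ωB97M-V/def2-TZVP//B3LYP-D3(BJ)/def2-SVP in the gas phase was 8.6 kcal/mol too low.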